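`CC(=O)[C:6]#[N+:7][O-:4].CC[C:2]#[C:1]C(=O)OC`

Which atoms make up the ring in this step, and what is new in them on the product side?

The ring of atoms in which the bonds change runs through C6, N7, O4, C1 and C2, and the reaction as drawn is `CC(=O)[C:6]#[N+:7][O-:4].CC[C:2]#[C:1]C(=O)OC>>CC[c:2]1[c:6](C(C)=O)[n:7][o:4][c:1]1C(=O)OC`. The step drawn here, read from left to right, is a 1,3-dipolar cycloaddition of a nitrile oxide to an alkyne.

The left side holds two molecules. The nitrile oxide `CC(=O)[C:6]#[N+:7][O-:4]` has a triple bond between C6 and N7, with the formal positive charge on N7 and the formal negative charge on O4, and an acetyl group sits on C6. The alkyne `CC[C:2]#[C:1]C(=O)OC` has its triple bond between C2 and C1; C2 bears an ethyl group and C1 bears a methyl ester group. The right side holds one molecule, the isoxazole `CC[c:2]1[c:6](C(C)=O)[n:7][o:4][c:1]1C(=O)OC`. Two bonds form: C6-C2, from the carbon of the nitrile oxide to the ethyl end of the alkyne, and O4-C1, from the oxygen to the ester end. In the ring, C6-N7 is drawn as a double bond where the nitrile oxide has a triple one, and C2-C1 is drawn as a double bond where the alkyne has a triple one. The formal charges on N7 and O4 are gone on the product side. No bond between two atoms is gone as drawn.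

Everything here is at B3LYP-D3(BJ)/def2-SVP in the gas phase, the geometries and harmonic frequencies too; in this class two molecules become one; the two reaction energies told here are taken between the separate, relaxed molecules of the two sides, as the product side's energy less the reactant side's. The electronic reaction energy of this step, -85.1 kcal/mol, becomes -80.6 kcal/mol with zero-point energy: the correction amounts to +4.5 kcal/mol. Zero-point energy is what vibrations hold even at absolute zero; where two molecules join, part of their translation and rotation turns into new vibrations, which add to the product side's zero-point energy. For the 22,029 computed steps of whatever class in which two molecules become one, the largest with 28 non-hydrogen atoms, around a median of +4.5 kcal/mol, four in five of the corrections lie from +3.4 kcal/mol to +5.6 kcal/mol; so a step of no known class is estimated by its electronic reaction energy plus 4.5 kcal/mol, with 1.1 kcal/mol as the margin. That count is mostly of cycloadditions, though, and a whole class of any kind can lie outside its margin. Narrowed to this class (231 counted steps) the median correction is +4.7 kcal/mol and four in five fall between +3.9 kcal/mol and +5.1 kcal/mol; this step lies inside that range. To estimate the reaction energy with zero-point energy of a further step of this class, add 4.7 kcal/mol to its electronic reaction energy and allow 0.8 kcal/mol, that range's farthest reach from its median; the margins told here describe the correction's spread, not the reaction energy's accuracy. On this step the rule by the count of molecules gives -80.6 kcal/mol, which is the computed value to the tenth. The class's rule, worked likewise: -85.1 kcal/mol plus 4.7 kcal/mol gives -80.4 kcal/mol, 0.2 kcal/mol from the computed -80.6 kcal/mol, inside the class's margin of 0.8 kcal/mol; the nearer estimate is the coarser one.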